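`C[C@@H:1]1[C:2](=O)[O:9][CH2:6][CH:7]=[C:3]1Cl`

A methyl group and a hydrogen sit on C1 and a chlorine atom sits on C3 in the reaction as drawn: `C[C@@H:1]1[C:2](=O)[O:9][CH2:6][CH:7]=[C:3]1Cl>>C/[CH:1]=[C:3](/Cl)[CH:7]=[CH2:6].O=[C:2]=[O:9]`. As drawn, from left to right, this step is a retro-hetero-Diels-Alder loss of carbon dioxide from a 3,6-dihydro-2-pyranone to a diene.

What is the reactant? It is a six-membered ring of C1, C2, O9, C6, C7 and C3, with O9 as its one ring oxygen. C2 carries a carbonyl oxygen outside the ring and is bonded to O9, so the ester group lies inside the ring. C6 is a methylene carbon between O9 and C7. C7 bears one hydrogen and is double-bonded to C3. C1 is a stereocentre, drawn with a defined configuration, and stands between the carbonyl carbon C2 and the chlorine-bearing C3.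

Which bonds are lost? Two ring bonds break: C1-C2 and C6-O9. These are the two bonds that tie the unit of C2 and O9 to the rest of the ring.

Which bonds change order? C1-C3 rises to a double bond and C7-C6 rises to a double bond, while C3-C7 drops to a single bond. O9-C2 rises to a double bond.

What is new in the products? The ring is gone. One product is the open-chain diene `[CH2:6]=[CH:7]/[C:3](Cl)=[CH:1]\C`, in which C1 bears the methyl group, C3 bears the chlorine atom between the two double bonds, and C6 is a methylene end. The other is carbon dioxide, `O=[C:2]=[O:9]`, with C2 now double-bonded to both of its oxygens.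

Electronic energies in the gas phase, barriers from the reactant at its lowest located minimum; both levels on geometries from B3LYP-D3(BJ)/def2-SVP. At B3LYP/def2-SVP this step's barrier is 45.0 kcal/mol, at B3LYP-D3(BJ)/def2-SVP 44.1 kcal/mol: a move by -0.9 kcal/mol. Eight of ten of the 476 steps of its class computed alike show a move between -1.7 kcal/mol and -0.1 kcal/mol, with a median of -1.0 kcal/mol: this step lies inside that span. In eight of ten or more of these steps the class's median, added to the barrier at B3LYP/def2-SVP, gave the barrier at B3LYP-D3(BJ)/def2-SVP to within 0.9 kcal/mol: on a next step of the class computed alike allow for that much. This step's own sum, 44.0 kcal/mol, misses its barrier at B3LYP-D3(BJ)/def2-SVP by 0.1 kcal/mol: within the allowance.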